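`CC(=O)[N-:1]/[N+:7](C)=[N:4]/C.COC(=O)C[C:5]#[CH:8]>>COC(=O)C[C:5]1=[CH:8][N:1](C(C)=O)[N:7](C)[N:4]1C`

`C/[N:4]=[N+:7](\C)[N-:1]C(=O)C(F)(F)F.COC(=O)C[C:5]#[CH:8]>>COC(=O)C[C:5]1=[CH:8][N:1](C(=O)C(F)(F)F)[N:7](C)[N:4]1C`

One class holds both reactions shown: taken from left to right as drawn, either one is a 1,3-dipolar cycloaddition of an azimine to an alkyne.

The single change between the two structures is on N1: the acetyl member carries an acetyl group there, the trifluoroacetyl member a trifluoroacetyl group, with three fluorines in place of the three hydrogens on the methyl of the acetyl group. On the left-hand side of each reaction stand two molecules. One is the azimine, a chain of three nitrogens running N1, N7, N4, with a methyl group on N7 and one on N4, a double bond between N7 and N4, a positive formal charge on N7 and a negative one on N1. The other, identical in both reactions, is the alkyne: C8 is the terminal carbon with its hydrogen, and C5 carries a methylene that leads to the methyl ester group. On the right-hand side stands one molecule, with a five-membered ring. Its ring atoms are N1, N7, N4, C5 and C8, and it has no formal charges. In both reactions two bonds form: N4-C5 and N1-C8. No bond is lost outright. N4-N7 drops to a single bond, and C5-C8 drops to a double bond. The changed group sits directly on N1, an atom that takes a new bond, joined to it through its carbonyl carbon: on the left-hand side N1 is the negatively charged end of the chain, on the right-hand side a ring nitrogen. The fluorines stand further off, three bonds from N1.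

Neither the kind of energy nor the level changes: each number is an electronic reaction energy at B3LYP-D3(BJ)/def2-SVP; lower means further towards the negative; at 1.0 kcal/mol or less apart, two reaction energies are too close to call; structures are not part of the comparison: reactants and products are the gas-phase ones in both media; a reaction energy is, for both members, the difference between the separate, relaxed molecules of the two sides, left-hand side subtracted from right-hand side.

In the gas phase, -69.0 kcal/mol is computed as the reaction energy of the acetyl member, -64.8 kcal/mol as that of the trifluoroacetyl member: the acetyl member is lower in reaction energy by 4.2 kcal/mol.

The acetyl member has a reaction energy of -60.5 kcal/mol in a conductor-like polarizable continuum model of acetonitrile, the trifluoroacetyl member one of -54.7 kcal/mol: the acetyl member is lower in reaction energy by 5.8 kcal/mol.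

On paper, the trifluoroacetyl member's reaction forwards and the acetyl member's backwards add up to an exchange, whose energy is the trifluoroacetyl member's reaction energy less the acetyl member's.

On going from the gas phase to the conductor-like model of acetonitrile the reaction energy of the acetyl member shifts by +8.5 kcal/mol, the one of the trifluoroacetyl member by +10.1 kcal/mol; the difference between the two changes by 1.6 kcal/mol, from +4.2 kcal/mol to +5.8 kcal/mol.

For this class the count runs over 570 pairs, which draw on 377 reactions: by size, reaction energies shift by 6.7 kcal/mol in the median and differences change by 1.4 kcal/mol; eight in ten differences change by no more than 3.1 kcal/mol; of 447 pairs with a lower member in the gas phase, that member is still the lower in the conductor-like model of acetonitrile in 399, the other one in 4, and the call is too close in 44; this pair is part of that count.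

If a further pair from the class is to be judged, the difference in the gas phase serves as the estimate in the conductor-like model of acetonitrile, to within 3.1 kcal/mol eight times out of ten; the ranking is kept in 399 of 447 ranked pairs; single reaction energies are shifted at least twice as much, 6.7 kcal/mol against 1.4 kcal/mol in the median; agreement between the two settings is counted; the accuracy of the continuum model is a separate matter.

In this pair the difference changes by 1.6 kcal/mol, within the rule's 3.1 kcal/mol; and the acetyl member keeps the lower reaction energy from the gas phase to the conductor-like model of acetonitrile.

How often such an estimate holds was counted on some computed cases of the class; for further cases it may hold less often.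

On the same geometries the more reliable ωB97M-V/def2-TZVP gives gas-phase reaction energies of -66.5 kcal/mol for the acetyl member and -61.4 kcal/mol for the trifluoroacetyl member.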